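`C1CC1/[CH:3]=[S+:6]/[O-:5].FC(F)(F)[C:1]#[CH:9]`

How far along its path does the saddle point of this step lie, and where does that put it among the steps of its class?

Begin with the ring of five reacting atoms at the saddle point, C3, S6, O5, C9 and C1, and with the step as drawn: `C1CC1/[CH:3]=[S+:6]/[O-:5].FC(F)(F)[C:1]#[CH:9]>>FC(F)(F)[C:1]1=[CH:9][O:5][S:6][C@@H:3]1C1CC1`.

As drawn, from left to right, this step is a 1,3-dipolar cycloaddition of a sulfine (a thiocarbonyl oxide) to an alkyne.

Let us go through the two partners slowly, and take the sulfine `[O-:5]/[S+:6]=[CH:3]/C1CC1` to begin with. Its carbon, C3, carries one hydrogen and a cyclopropyl group, and a double bond joins it to S6. The sulfur S6 bears a formal positive charge and is joined to O5, which bears a formal negative charge. This chain of three atoms, C3, S6 and O5, is what the sulfine brings to the reaction.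

Now look at the alkyne `[CH:9]#[C:1]C(F)(F)F`, which brings the other two atoms. A triple bond joins C1 and C9. C1 carries the trifluoromethyl group, and C9 is the terminal carbon with its one hydrogen. You can see, then, that both substituents stand directly on reacting carbons: the cyclopropyl group on C3 and the trifluoromethyl group on C1.

Next, ask what must change between these atoms. Two bonds form. C3-C1 is the new bond between the carbon of the sulfine and the substituted carbon of the alkyne. O5-C9 is the new bond between the oxygen of the sulfine and the terminal carbon of the alkyne. C3-S6 drops to a single bond, and C1-C9 drops to a double bond. O5-S6 is drawn as a single bond in both the sulfine and the product.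

Finally, read the product `FC(F)(F)[C:1]1=[CH:9][O:5][S:6][C@@H:3]1C1CC1` around its ring of five atoms: C1, C9, O5, S6, C3 and back to C1. It shows no formal charges. C3 is drawn as a stereocentre and holds its hydrogen and the cyclopropyl group, C1 holds the trifluoromethyl group, and C9 holds its hydrogen.

Energies are electronic, at B3LYP-D3(BJ)/def2-SVP in the gas phase, counted from the complex of the two partners; how far a bond has come means the share made of its change in Wiberg bond order between the path's two ends.

14.3 kcal/mol is the barrier, -64.1 kcal/mol the reaction energy.

At the saddle point C3-C1 measures 2.39 Å (bond order 0.26) and O5-C9 measures 2.00 Å (bond order 0.36).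

On the mean the two forming bonds have come 28% of their way at the saddle point; the 405 steps of its class computed alike show a median of 30%, eight of ten between 28% and 31%: this step lies at the lower edge of that span, within a point of its end.

Cut in two at their median reaction energy, -57.5 kcal/mol, these steps stand so: the more downhill half has its saddle points at a median of 29%, the other half at 30%: within a point of each other: in this class the two halves do not part; this step is of the more downhill half.

Its class beside two others computed alike, in the order of their median reaction energies; each gives that median and the median of how far the bonds have come at the saddle points: this step's own class, 405 steps: -57.5 kcal/mol, 30%; 251 steps of the kind a [2+2] cycloaddition of two ketenes to a 4-alkylidene beta-lactone (the diketene type): -30.8 kcal/mol, 33%; 67 steps of the kind a [1,7]-sigmatropic hydrogen shift: -3.7 kcal/mol, 49%.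

Eight of ten or more of the steps of this step's class keep within 2 points of its median; allow for as much on a next step of the class. The def2-SVP basis is too small for the bonds of oxidised sulfur. On the same geometries the more reliable ωB97M-V/def2-TZVP gives this step a barrier of 21.5 kcal/mol and a reaction energy of -54.9 kcal/mol. At ωB97M-V/def2-TZVP the median reaction energy for this step's class would be about -50 kcal/mol in place of -57.5 kcal/mol.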